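`C[C:8](C)=[CH:5][C@H:3](O)[CH:1]=O`

C8-C1 forms. C3-C1 breaks. Those are the two bonds I have to account for, and I start from them. The reactant is `C[C:8](C)=[CH:5][C@H:3](O)[CH:1]=O`. The formyl carbon C1 hangs on C3, the carbon that also bears the hydroxyl group. C3 is joined to C5, and C5 is doubly bonded to C8, the carbon with the two methyl groups.

The product is `C[C:8](C)([CH:1]=O)/[CH:5]=[CH:3]\O`. Now the formyl group stands on C8, beside the two methyl groups. So the group has moved across the three-carbon chain, from one end to the other. The double bond has to move as well. C8-C5 drops to a single bond. C3-C5 rises to a double bond. The hydroxyl group stays on C3 and ends up on an alkene carbon.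

I count the reacting atoms: C1, C3, C5, C8. At the saddle point they form a ring of four atoms. That is the step, and I commit to it.

Now the energies, and I fix the convention once: unless something else is named, an energy here is an electronic energy at B3LYP-D3(BJ)/def2-SVP in the gas phase, and a barrier is counted from the minimum at the reactant end of the path. The saddle point and the minima on both sides were optimised at that level, and every other level is a single point on those geometries.

How high is the barrier at the geometry's own level? What does each of the other levels give for it? By how much does each differ from the geometry's own level?

I take the barriers in one go, and the calculations say that the barrier in electronic energy above the minimum at the reactant end of the path in the gas phase, always with the saddle point and the minima on both sides as optimised at B3LYP-D3(BJ)/def2-SVP, comes to 53.1 kcal/mol at B3LYP-D3(BJ)/def2-SVP, 54.0 kcal/mol at B3LYP/def2-SVP, 54.2 kcal/mol at M06-2X/def2-TZVP and 56.5 kcal/mol at ωB97M-V/def2-TZVP.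

Next the reaction energies, in the same order of levels. At the geometry's own level the step has a -5.6 kcal/mol reaction energy in electronic energy between the minima at the two ends of the path at B3LYP-D3(BJ)/def2-SVP in the gas phase. The single point beside it yields a -4.0 kcal/mol reaction energy in electronic energy between the minima at the two ends of the path at B3LYP/def2-SVP//B3LYP-D3(BJ)/def2-SVP in the gas phase. Then comes a -4.3 kcal/mol reaction energy in electronic energy between the minima at the two ends of the path at M06-2X/def2-TZVP//B3LYP-D3(BJ)/def2-SVP in the gas phase. The remaining level has a -4.3 kcal/mol reaction energy in electronic energy between the minima at the two ends of the path at ωB97M-V/def2-TZVP//B3LYP-D3(BJ)/def2-SVP in the gas phase.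

Now the shifts of the barrier, one level at a time. Set against B3LYP-D3(BJ)/def2-SVP, B3LYP/def2-SVP//B3LYP-D3(BJ)/def2-SVP moves the barrier, counted from the minimum at the reactant end of the path, by 0.8 kcal/mol, which counts as about the same, both in electronic energy in the gas phase. Set against B3LYP-D3(BJ)/def2-SVP, M06-2X/def2-TZVP//B3LYP-D3(BJ)/def2-SVP raises the barrier, counted from the minimum at the reactant end of the path, by 1.1 kcal/mol, both in electronic energy in the gas phase. Set against B3LYP-D3(BJ)/def2-SVP, ωB97M-V/def2-TZVP//B3LYP-D3(BJ)/def2-SVP raises the barrier, counted from the minimum at the reactant end of the path, by 3.4 kcal/mol, both in electronic energy in the gas phase.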